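I start with what is drawn. One partner is `C1CC1[N+:9](=[CH2:3])[O-:4]`. N9 carries a positive formal charge, a cyclopropyl ring, the methylene end C3 through a double bond, and O4 with its negative formal charge. The other partner is `O=C(C(F)(F)F)[CH:2]=[CH2:1]`. Here C1 is a terminal methylene carbon. C2 is its neighbour, and C2 is attached to a carbonyl group that bears a trifluoromethyl group.

The product is `O=C(C(F)(F)F)[C@@H:2]1[O:4][N:9](C2CC2)[CH2:3][CH2:1]1`. I read its ring atom by atom: C2, O4, N9, C3, C1, and back to C2. That is a ring of five atoms as drawn. The cyclopropyl ring stays on N9. The trifluoroacetyl group stays on C2, next to the ring oxygen.

Now the bonds. C3-C1 forms. O4-C2 forms. C3-N9 drops to a single bond. C1-C2 drops to a single bond. The whole change is one step, `C1CC1[N+:9](=[CH2:3])[O-:4].O=C(C(F)(F)F)[CH:2]=[CH2:1]>>O=C(C(F)(F)F)[C@@H:2]1[O:4][N:9](C2CC2)[CH2:3][CH2:1]1`. At the saddle point the reacting atoms form a ring of five atoms, endo, with the enone part s-cis.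

My questions are these. Where on the path does the transition state lie? How high is it? Do the two new bonds change together or one after the other?

I need conventions before I read any number. On the energies: unless something else is named, an energy here is an electronic energy at B3LYP-D3(BJ)/def2-SVP in the gas phase, and a barrier is counted from the complex of the two partners. On the bonding: bond orders are Wiberg bond orders in the IAO basis and charges are IAO charges.

I walk from the reactant end and look for the top. In the calculation, the transition state lies at 41% of the stretch of the path in which the bonds change. For the height, the path's own level has a barrier in electronic energy above the complex of the two partners at B3LYP-D3(BJ)/def2-SVP in the gas phase that comes to 9.4 kcal/mol. The second level, on the same geometry, has a barrier in electronic energy above the complex of the two partners at ωB97M-V/def2-TZVP//B3LYP-D3(BJ)/def2-SVP in the gas phase that comes to 13.1 kcal/mol.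

That settles where and how high. I go on past the top and watch both new contacts side by side, carbon to carbon and oxygen to carbon. On this stretch, at 51% of the stretch of the path in which the bonds change the electronic energy at B3LYP-D3(BJ)/def2-SVP in the gas phase is 7.2 kcal/mol above the complex of the two partners, with C3-C1 at 1.82 Å (bond order 0.70), O4-C2 at 2.33 Å (0.26).

Next I want the product end. What I look at there is again the pair of distances, and the energy against the complex. Close to the end, at 97% of that stretch the energy is -8.3 kcal/mol, with C3-C1 at 1.56 Å (bond order 0.96), O4-C2 at 1.56 Å (0.82).

One question is left, the one about sequence. The computed path settles it directly: along the path O4-C2 lags behind C3-C1.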